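How far have the two new bonds come by the time this cycloaddition reaches its saddle point, and what does the climb there cost? Let us work it out from the drawings. To begin with the names, partner A is `[O-:7][N+:8]#[C:1]C(F)(F)F`, which bears C1, O7 and N8, and partner B is `[CH2:6]=[C:2](C)CC`, which bears C2 and C6.

Look at partner A with me. C1 carries the trifluoromethyl group and is drawn with a triple bond to N8, which bears a formal positive charge; O7, with the formal negative charge, sits at the other end. Now partner B. C2 is the carbon of the alkene that holds a methyl and an ethyl group, and C6 is the plain methylene end.

What has to happen? C1-C2 forms and O7-C6 forms, so a ring closes. In the drawn product C2-C6 drops to a single bond, and C1-N8 is drawn as a double bond. You can count the ring in the product yourself: five atoms, with nitrogen and oxygen side by side.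

What distances separate the ends at the saddle point? The optimised structure has lengths of 2.26 Å for C1-C2 and 2.35 Å for O7-C6 at the transition state. Compare these with the finished ring, which shows C1-C2 at 1.53 Å at the product end of the path and O7-C6 at 1.44 Å.

Lengths are one measure; bond orders are another. A word on definitions: bond orders are Wiberg bond orders in the IAO basis and charges are IAO charges, at B3LYP-D3(BJ)/def2-SVP. By that measure C1-C2 has covered 29% of the way to its product bond order at the transition state, and O7-C6 has covered 24% of the way to its product bond order. Where between reactant and product does that place the saddle point? By the computed bond orders, this is an early transition state. And how many stages are there? Along the computed route, the path has a single stage.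

Which partner hands over electrons? At the saddle point partner B has given up 0.10 e of charge at the transition state. The frontier orbitals speak to the same question: the gap from the HOMO of partner A to the LUMO of partner B at B3LYP-D3(BJ)/def2-SVP, 8.8 eV, is larger than the gap from the HOMO of partner B to the LUMO of partner A at B3LYP-D3(BJ)/def2-SVP, 5.8 eV.

Now you are ready for energies, and you need the convention for them: what follows is electronic energy at ωB97M-V/def2-TZVP on geometries from B3LYP-D3(BJ)/def2-SVP in the gas phase wherever nothing else is named, with each barrier counted from the complex of the two partners. How high is the climb? The calculation finds a barrier of 18.6 kcal/mol in electronic energy above the complex of the two partners at ωB97M-V/def2-TZVP//B3LYP-D3(BJ)/def2-SVP in the gas phase. And where does the step end? Closing the ring brings a -50.2 kcal/mol reaction energy in electronic energy between the minima at the two ends of the path at ωB97M-V/def2-TZVP//B3LYP-D3(BJ)/def2-SVP in the gas phase.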